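I start with what is drawn. The diene `F[C:4]([CH:3]=[CH2:7])=[CH2:9]` carries a fluorine on C4, an inner carbon of the four-carbon chain; C9 and C7 are its methylene ends. The partner `O=C/[CH:2]=[CH:6]/Cl` has the aldehyde group on C2 and a chlorine on C6. Two bonds form, C7-C6 and C9-C2. C3-C4 rises to a double bond, while C3-C7, C4-C9 and C2-C6 drop to single bonds. The product `O=C[C@@H]1CC(F)=CC[C@H]1Cl` is a six-membered ring with the aldehyde group and the chlorine on neighbouring carbons. At the saddle point the reacting atoms form a ring of six atoms, endo, with the diene s-cis.

What would one expect for the height of the climb? The forecaster reasoned that the aldehyde group helps the chloro enal to accept electrons. It reasoned that the fluorine should weaken the diene as a donor. The forecaster thought that joining C9 to the aldehyde-bearing carbon would be the poorer electronic pairing. It also expected the chlorine on C6 to get in the way of the new bond to C7. For the energy of reaction, the forecaster argued that trading two pi bonds for two sigma bonds should release much energy, and that the substituents would change this only slightly.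

Now I need a convention: the level is ωB97M-V/def2-TZVP//B3LYP-D3(BJ)/def2-SVP in the gas phase and the energies are given in electronic energy, unless something else is named; a barrier is counted from the separated molecules. For this saddle point I get a 19.0 kcal/mol barrier in electronic energy above the separated molecules at ωB97M-V/def2-TZVP//B3LYP-D3(BJ)/def2-SVP in the gas phase. On the barrier, the blind forecast of 23.0 kcal/mol for the barrier in electronic energy above the separated molecules at ωB97M-V/def2-TZVP//B3LYP-D3(BJ)/def2-SVP in the gas phase was 4.0 kcal/mol too high. The blind forecast of -36.0 kcal/mol for the reaction energy in electronic energy between the separate, relaxed molecules of the two sides at ωB97M-V/def2-TZVP//B3LYP-D3(BJ)/def2-SVP in the gas phase was 11.1 kcal/mol too high.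

Next I walk through the kinds of energy. Going from electronic energy to electronic energy with zero-point energy at B3LYP-D3(BJ)/def2-SVP in the gas phase raises the barrier, counted from the separated molecules, by 1.7 kcal/mol. Then the thermal step: going from electronic energy to enthalpy at B3LYP-D3(BJ)/def2-SVP in the gas phase moves the barrier, counted from the separated molecules, by 0.8 kcal/mol, which counts as about the same. The free energy comes next, as a 34.0 kcal/mol barrier in free energy (harmonic, 1 atm) above the separated molecules at ωB97M-V/def2-TZVP//B3LYP-D3(BJ)/def2-SVP in the gas phase. With the low modes treated differently I find a 34.4 kcal/mol barrier in free energy (low modes after Grimme, 1 atm) above the separated molecules at ωB97M-V/def2-TZVP//B3LYP-D3(BJ)/def2-SVP in the gas phase. The standard state is the agreed concentration or pressure at which each species is counted, and for dissolved species the convention is one mole per litre. At that state the same saddle point has a 32.1 kcal/mol barrier in free energy (harmonic, 1 M) above the separated molecules at ωB97M-V/def2-TZVP//B3LYP-D3(BJ)/def2-SVP in the gas phase.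

I keep the geometries and change the level: the barrier in electronic energy above the separated molecules in the gas phase, always with the saddle point and the minima on both sides as optimised at B3LYP-D3(BJ)/def2-SVP, comes to 12.1 kcal/mol at B3LYP-D3(BJ)/def2-SVP, 16.6 kcal/mol at B3LYP-D3(BJ)/def2-TZVP, 15.9 kcal/mol at M06-2X/6-311+G(d,p), 20.6 kcal/mol at ωB97X-D/def2-TZVP and 19.0 kcal/mol at ωB97M-V/def2-TZVP.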